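The forecaster saw only the drawn structures, the list of bonds that change, and the level and medium of the calculation; no energy, no length and no bond order was at hand. The reactant `C/[CH:4]=[C:5](O)/[N:2]=[C:1](\C)O` is an open chain of four reacting atoms. C4 is double bonded to C5, C5 is single bonded to N2, and N2 is double bonded to C1. A hydroxyl group stands on C5 and another on C1, and each chain end, C4 and C1, bears a methyl group. In the product `C[C@@H:4]1[C:5](O)=[N:2][C@@:1]1(C)O` these four atoms make up a four-membered ring. The bond C1-C4 forms between the two chain ends. C5-C4 drops to a single bond, C5-N2 rises to a double bond, and C1-N2 drops to a single bond.

The forecaster reasoned that the closure would trade a double bond of a delocalized open chain for a ring bond of poor quality, so that the product should lie above the reactant. It reasoned that the two hydroxyl groups might polarize the chain ends somewhat, but that no pairing of ends would open an easier route through a charged intermediate. The forecaster concluded that the barrier should carry the cost of the ring on top of the cost of twisting the two ends toward each other. From the expected energy balance the forecaster inferred that the transition state should look like the product, with the chain ends already close.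

The transition state of the calculation is a ring of four reacting atoms, and it has a single imaginary frequency of 396i cm-1. As for the course of the closure, the path runs in one stage. The geometry shows C1-C4 measuring 2.15 Å at the transition state, against C1-C4 measuring 1.59 Å at the product end of the path. On the electronic side a convention is needed: bond orders are Wiberg bond orders in the IAO basis and charges are IAO charges, at B3LYP-D3(BJ)/def2-SVP. The calculation gives a bond order of 0.45 for C1-C4 at the transition state, and C1-C4 stands at 46% of its change in bond order. Around the ring it gives a bond order of 1.26 for C5-C4, a bond order of 1.45 for C5-N2 and a bond order of 1.21 for C1-N2. The charges at the two chain ends are -0.25 e on C4 at the reactant end of the path and 0.38 e on C1. At the saddle point the calculation gives -0.27 e on C4 at the transition state and 0.39 e on C1.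

The energies come next, and they also need a convention: unless something else is named, an energy here is an electronic energy at ωB97M-V/def2-TZVP on geometries from B3LYP-D3(BJ)/def2-SVP in the gas phase, and a barrier is counted from the minimum at the reactant end of the path. The calculation gives a 32.5 kcal/mol barrier in electronic energy above the minimum at the reactant end of the path at ωB97M-V/def2-TZVP//B3LYP-D3(BJ)/def2-SVP in the gas phase. For the balance between chain and ring it gives a reaction energy of 5.5 kcal/mol in electronic energy between the minima at the two ends of the path at ωB97M-V/def2-TZVP//B3LYP-D3(BJ)/def2-SVP in the gas phase.

The verdicts can now be taken item by item. On the barrier: the blind forecast of 40.0 kcal/mol for the barrier in electronic energy above the minimum at the reactant end of the path at ωB97M-V/def2-TZVP//B3LYP-D3(BJ)/def2-SVP in the gas phase came out 7.5 kcal/mol too high. On the length of the new bond: the blind forecast of 2.12 Å for C1-C4 at the transition state came out 0.03 Å too short, which counts as a hit. On the position of the transition state along the path: the blind forecast that the transition state would be late does not hold: this is a central transition state.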